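The phenylsulfonyl member: `O=S(=O)(c1ccccc1)[N:5]=[N+:7]=[N-:8].FC(F)(F)[C:1]#[CH:3]>>O=S(=O)(c1ccccc1)[n:5]1[n:7][n:8][c:1](C(F)(F)F)[cH:3]1`. The benzyl member: `c1ccc(C[N:5]=[N+:7]=[N-:8])cc1.FC(F)(F)[C:1]#[CH:3]>>FC(F)(F)[c:1]1[n:8][n:7][n:5](Cc2ccccc2)[cH:3]1`.

One class holds both reactions shown: taken from left to right as drawn, either one is a 1,3-dipolar cycloaddition of an azide to an alkyne.

Both reactions share one partner, the terminal alkyne, whose triple bond joins C1, which bears the trifluoromethyl group, to C3, which bears a hydrogen atom. Both also share the azide chain, with N7 in the middle, N5 at the substituted end and N8 at the free end. The left-hand side of each member holds two separate molecules, an organic azide and this alkyne. The right-hand side of each holds one molecule, built on a five-membered ring of three nitrogen atoms and two carbon atoms. Around that ring the atoms run N5, N7, N8, C1, C3 and back to N5. Two bonds stand on the right-hand side that the left-hand side lacks: N5-C3 and N8-C1 form, in the phenylsulfonyl member and the benzyl member alike. No bond between labelled atoms is gone: C3-C1, a triple bond on the left-hand side, is a ring bond on the right-hand side, and N7-N8, the end of the azide chain on the left-hand side, is a ring bond there too. The one group that is changed is the substituent on N5. In the phenylsulfonyl member it is the phenylsulfonyl group, joined to N5 through its sulfur atom; in the benzyl member it is the benzyl group, joined to N5 through its methylene carbon. On both sides of each reaction this group stands directly on N5, an atom that gains a new bond: on the left-hand side at the end of the azide chain, on the right-hand side on the ring nitrogen bonded to C3. Its phenyl ring is separated from N5 by that one joining atom.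

Which member has the lower, that is the more negative, reaction energy is said only for differences above 1.0 kcal/mol; the reaction energies compared come from the single level B3LYP-D3(BJ)/def2-SVP, for the gas phase; the same structures, optimised at B3LYP-D3(BJ)/def2-SVP, are used for both kinds of energy, and the harmonic frequencies come from that level; right-hand side less left-hand side, taken between the separate, relaxed molecules of the two sides: that is either member's reaction energy; the conditions behind a free energy are an ideal gas at 1 atm for each molecule, and 298.15 K; both reactions join two molecules into one; the entropy lost with the free motion of two molecules enters only the free energy, with a plus sign. Taken in electronic energy, the reaction energy is -71.9 kcal/mol in the phenylsulfonyl member's case and -81.1 kcal/mol in the benzyl member's; the difference comes to 9.2 kcal/mol, and the lower value belongs to the benzyl member. In free energy, -54.9 kcal/mol is computed as the reaction energy of the phenylsulfonyl member, -64.0 kcal/mol as that of the benzyl member: the benzyl member is lower in reaction energy by 9.1 kcal/mol. The benzyl member's reaction energy less the phenylsulfonyl member's equals the energy of an exchange on paper, in which the benzyl member's reaction runs forwards and the phenylsulfonyl member's backwards. The shifts from electronic energy to free energy are +17.0 kcal/mol (the phenylsulfonyl member) and +17.1 kcal/mol (the benzyl member); the difference reads -9.2 kcal/mol in electronic energy and -9.1 kcal/mol in free energy and so changes by 0.1 kcal/mol. For 420 pairs from 327 reactions of the class, a pair's difference changes by a median of 0.4 kcal/mol, against 18.2 kcal/mol for a reaction energy alone, both as sizes; in eight pairs out of ten the change is 0.8 kcal/mol or less; of 264 pairs with a lower member in electronic energy, that member is still the lower in free energy in 225, the other one in none, and the call is too close in 39; that count includes this pair. Looking ahead to the next pair of this class, the difference in free energy can be put equal to the one in electronic energy, a rule that is off by 0.8 kcal/mol or less eight times out of ten; the ranking is kept in 225 of 264 ranked pairs; single reaction energies are shifted at least twice as much, 18.2 kcal/mol against 0.4 kcal/mol in the median; agreement between the two settings is counted; the accuracy of the harmonic treatment is a separate matter. The rule, applied to this pair, misses by 0.1 kcal/mol, within the 0.8 kcal/mol allowed; the ranking is the same both times: the benzyl member lies lower in electronic energy and in free energy.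

How often such an estimate holds was counted on some computed cases of the class; for further cases it may hold less often.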